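Both reactants are the same ketene: one end of the cumulated chain is a carbon carrying a methoxy group and a methyl group, the central carbon carries no substituent, and the other end is an oxygen. The reaction as drawn is `CO[C:8](C)=[C:4]=O.COC(C)=[C:7]=[O:2]>>CO/C(C)=[C:7]1/[C@@:8](C)(OC)[C:4](=O)[O:2]1`. As drawn, from left to right, this step is a [2+2] cycloaddition of two ketenes to a 4-alkylidene beta-lactone (the diketene type).

The labels show that the two molecules take part through different atoms. In one molecule the reacting atoms are C8, the carbon bearing the methoxy and methyl groups, and C4, the central ketene carbon, whose double bond to an unlabelled oxygen stays in place. This molecule reacts at its carbon-carbon double bond C8-C4. In the other molecule the reacting atoms are C7, again the central ketene carbon, and O2, its terminal oxygen. This molecule reacts at its carbon-oxygen double bond C7-O2, while the double bond from C7 to the unlabelled carbon with the methoxy and methyl groups stays in place.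

Two bonds form, and both link the two molecules. C8-C7 joins the substituted carbon of one ketene to the central carbon of the other. C4-O2 joins the central carbon of the one ketene to the oxygen of the other. C8-C4 drops to a single bond, and C7-O2 drops to a single bond. No bond breaks in this step.

New in the product is a four-membered ring of C7, C8, C4 and O2. C8 now bears four different substituents, namely methyl, methoxy, C7 and C4, and is a stereocentre, drawn in one configuration. C4 is a ring carbonyl carbon bonded to O2, and C7 bonded to O2 carries the exocyclic double bond, whose geometry is also fixed in the drawing.

Counted from the separated molecules; in this class two molecules meet at the saddle point; all at B3LYP-D3(BJ)/def2-SVP, geometries and harmonic frequencies too, as ideal gases at 298.15 K and 1 atm each. A Gibbs free energy of activation adds to the electronic barrier the changes in zero-point energy, thermal enthalpy and, times minus the temperature, entropy. 8.0 kcal/mol in electronic energy, 23.0 kcal/mol in free energy: a correction of +15.0 kcal/mol. The entropy term alone comes to +14.4 kcal/mol: at the saddle point two molecules move as one unit, and free motion has turned into vibration. Four in five of 272 counted reactions of the class show a correction from +13.1 kcal/mol to +14.9 kcal/mol, median +14.0 kcal/mol; here it lies over that range. What to try on a further reaction of the class: add 14.0 kcal/mol, allow a margin of 0.9 kcal/mol; at least four cases in five stayed inside that. Here: 8.0 kcal/mol plus 14.0 kcal/mol makes 22.0 kcal/mol, against 23.0 kcal/mol computed: 1.0 kcal/mol apart, outside the margin.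

How often such an estimate holds was counted on some computed cases of the class; for further cases it may hold less often.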